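`N#CC[C@@H:2]1[CH:7]=[CH:4][S:3]1>>N#CC/[CH:2]=[CH:7]/[CH:4]=[S:3]`

`Brc1ccc([C@@H:2]2[CH:7]=[CH:4][S:3]2)cc1>>Brc1ccc(/[CH:2]=[CH:7]/[CH:4]=[S:3])cc1`

As drawn, from left to right, either reaction is a four-electron ring opening of a 2H-thiete.

The core stays the same in the cyanomethyl member and the 4-bromophenyl member: each reactant is built on a four-membered ring of three carbons and one sulfur. Around that ring, sulfur S3 is joined to the saturated carbon C2 and to the alkene carbon C4, C4 is double-bonded to C7, and C7 is bonded to C2. C2 carries one hydrogen and the one substituent of the molecule. In both reactions one bond breaks, S3-C2, and the ring opens there. No new bond forms between atoms that were apart. The other three ring bonds are redrawn in the same step: S3-C4 rises to a double bond, C7-C2 rises to a double bond, and C4-C7 drops to a single bond. The one group that is changed sits on C2, an atom of the breaking bond. In the cyanomethyl member it is a methylene carbon bearing a cyano group. In the 4-bromophenyl member it is a benzene ring attached directly to C2, with bromine on the ring carbon opposite that attachment. Each product is an open chain: the group, then the C7-C2 double bond, then the thioaldehyde end at C4 and S3.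

Each structure is optimised at B3LYP-D3(BJ)/def2-SVP, and the harmonic frequencies are computed on it at the same level; both members' barriers are counted from the reactant at its lowest located minimum; the numbers compared are barriers at B3LYP-D3(BJ)/def2-SVP in the gas phase; which barrier is the lower is said only for gaps over 1.0 kcal/mol; for the free energies every molecule counts as an ideal gas at 1 atm and 298.15 K.

In electronic energy the barrier is 23.2 kcal/mol for the cyanomethyl member and 14.5 kcal/mol for the 4-bromophenyl member: the 4-bromophenyl member has the lower barrier, by 8.7 kcal/mol.

The barriers in free energy are 21.3 kcal/mol for the cyanomethyl member and 13.9 kcal/mol for the 4-bromophenyl member; the 4-bromophenyl member's is the lower by 7.4 kcal/mol.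

Going from electronic energy to free energy, the barrier of the cyanomethyl member moves by -1.9 kcal/mol, that of the 4-bromophenyl member by -0.6 kcal/mol; the gap, the 4-bromophenyl member's barrier less the cyanomethyl member's, goes from -8.7 kcal/mol to -7.4 kcal/mol: a move of 1.3 kcal/mol.

Over 54 counted pairs, made of 45 reactions of this class, 0.9 kcal/mol is the median size of a barrier's move and 0.2 kcal/mol that of a gap's; eight of ten gaps move by 0.5 kcal/mol or less; the order that is called in electronic energy, in 37 pairs, stands in free energy in 35, is turned round in none and is too close to call in 2; this pair is among those counted.

If a further pair of this class is in question, what the gap is in electronic energy serves as the estimate in free energy, and eight of ten stay within 0.5 kcal/mol of that; against a gap's 0.2 kcal/mol, a barrier's own median move is 0.9 kcal/mol: twice as much or more; these numbers are on the change of the kind of energy alone, not on how true the harmonic treatment is.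

For this pair the gap's move is 1.3 kcal/mol: beyond the 0.5 kcal/mol that covers eight cases of ten; the pair's order holds: the 4-bromophenyl member has the lower barrier in electronic energy and in free energy.

How often such an estimate holds was counted on some computed cases of the class; for further cases it may hold less often.

On the same geometries the more reliable ωB97M-V/def2-TZVP gives electronic barriers of 29.0 kcal/mol for the cyanomethyl member and 22.3 kcal/mol for the 4-bromophenyl member.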